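`CO/[C:8](=[N:6]\C)[N-:1][N+:3]#[C:4]c1ccc(C)cc1`

A para-tolyl group sits on C4, a methyl group on N6, and a methoxy group on C8, the neighbour of N6, in the step `CO/[C:8](=[N:6]\C)[N-:1][N+:3]#[C:4]c1ccc(C)cc1>>CO[c:8]1[n:6](C)[c:4](-c2ccc(C)cc2)[n:3][n:1]1`. The open chain of the reactant runs from N6 through C8, N1 and N3 to C4, with a formal negative charge on N1 and a formal positive charge on N3. N6 and C4 are the two ends of that chain. C4-N6 forms, and the product carries a five-membered ring of C8, N6, C4, N3 and N1. In a drawing of the product with localised bonds, N1-C8 rises to a double bond, N3-C4 drops from a triple to a double bond and C8-N6 drops to a single bond.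

The step drawn here, read from left to right, is a ring closure of an N-imidoyl nitrile imine to a 4H-1,2,4-triazole.

How high is the barrier on the way to that ring? The saddle point and the minima on both sides were optimised at B3LYP-D3(BJ)/def2-SVP, and the question goes to that level to begin with. Energies are given in electronic energy at B3LYP-D3(BJ)/def2-SVP in the gas phase and a barrier is counted from the reactant at its lowest located minimum, unless something else is named. For the closure of C4-N6 the calculation finds a 5.7 kcal/mol barrier at B3LYP-D3(BJ)/def2-SVP in the gas phase, in electronic energy, above the reactant at its lowest located minimum.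

And what separates the two ends of the step? The structures as optimised show a reaction energy of -50.3 kcal/mol at B3LYP-D3(BJ)/def2-SVP in the gas phase, in electronic energy, between the reactant and the product, each at its lowest located minimum.

What does another level make of the same structures? Take B3LYP-D3(BJ)/def2-TZVP next, with its change of basis set. The ring closure then has a 5.7 kcal/mol barrier at B3LYP-D3(BJ)/def2-TZVP//B3LYP-D3(BJ)/def2-SVP in the gas phase, in electronic energy, above the reactant at its lowest located minimum. From B3LYP-D3(BJ)/def2-SVP to B3LYP-D3(BJ)/def2-TZVP//B3LYP-D3(BJ)/def2-SVP the barrier, counted from the reactant at its lowest located minimum, moves by 0.0 kcal/mol: the two values count as about the same; both barriers are in electronic energy in the gas phase. For reactant and product, this single point yields a reaction energy of -48.4 kcal/mol at B3LYP-D3(BJ)/def2-TZVP//B3LYP-D3(BJ)/def2-SVP in the gas phase, in electronic energy, between the reactant and the product, each at its lowest located minimum.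

What of ωB97X-D/def2-SVP, where the basis set of the optimisation stays and the method changes? Here the saddle point stands at a 5.8 kcal/mol barrier at ωB97X-D/def2-SVP//B3LYP-D3(BJ)/def2-SVP in the gas phase, in electronic energy, above the reactant at its lowest located minimum. With B3LYP-D3(BJ)/def2-SVP as the reference, ωB97X-D/def2-SVP//B3LYP-D3(BJ)/def2-SVP moves the barrier, counted from the reactant at its lowest located minimum, by no more than 0.1 kcal/mol, in electronic energy in the gas phase: the two values count as about the same. The two minima are separated by a reaction energy of -58.1 kcal/mol at ωB97X-D/def2-SVP//B3LYP-D3(BJ)/def2-SVP in the gas phase, in electronic energy, between the reactant and the product, each at its lowest located minimum.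

One combination remains open: what does ωB97X-D/def2-TZVP give? The calculation arrives at a 5.9 kcal/mol barrier at ωB97X-D/def2-TZVP//B3LYP-D3(BJ)/def2-SVP in the gas phase, in electronic energy, above the reactant at its lowest located minimum. With B3LYP-D3(BJ)/def2-SVP as the reference, ωB97X-D/def2-TZVP//B3LYP-D3(BJ)/def2-SVP moves the barrier, counted from the reactant at its lowest located minimum, by no more than 0.2 kcal/mol, in electronic energy in the gas phase: the two values count as about the same. The step from the open chain to the ring has, on these same structures, a reaction energy of -56.2 kcal/mol at ωB97X-D/def2-TZVP//B3LYP-D3(BJ)/def2-SVP in the gas phase, in electronic energy, between the reactant and the product, each at its lowest located minimum.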